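`[cH:9]1[cH:8][n:10][n:2][cH:11][n:3]1.CC(=O)N(C)[C:6](C)=[CH2:1]>>CC(=O)N(C)[C@:6]1(C)[C@H:8]2[CH:9]=[N:3][C@H:11]([N:2]=[N:10]2)[CH2:1]1`

`[cH:9]1[cH:8][n:10][n:2][cH:11][n:3]1.C[C:6](C)=[CH2:1]>>C[C:6]1(C)[C@H:8]2[CH:9]=[N:3][C@H:11]([N:2]=[N:10]2)[CH2:1]1`

Read from left to right, both reactions drawn here are of one class: each is a Diels-Alder reaction of an azine with an alkene or allene.

The single change between the two structures is one group on C6: the acetyl(methyl)amino member carries an acetyl(methyl)amino group there, and the methyl member carries a methyl group. The azine is common to both reactions, a six-membered ring of three carbons, C8, C9 and C11, and three nitrogens, N2, N3 and N10. In this ring N10 and N2 are neighbours, and C8 and C11 stand opposite each other. The partner in each reaction is an alkene whose double bond C6-C1 joins a methylene end, C1, to C6, and C6 bears a second group, a methyl, in both members. In the acetyl(methyl)amino member, the nitrogen of the varied group is bonded to C6 and also carries a methyl and an acetyl group. Two bonds form, C8-C6 and C11-C1, and no bond breaks. C6-C1, C8-N10, N2-C11, C9-C8 and C11-N3 each drop to a single bond, while N10-N2 and C9-N3 each rise to a double bond. The varied group thus sits directly on a reacting atom. Each product is a bicycle with C8 and C11 as bridgeheads, linked by three two-atom bridges: N10 and N2, C9 and N3, C6 and C1.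

The zero of both barriers is the separated molecules; the numbers compared are electronic energies in the gas phase; no lower barrier is named where the two lie within 1.0 kcal/mol; each structure is the one optimised at B3LYP-D3(BJ)/def2-SVP, whatever the level of its energy.

For the acetyl(methyl)amino member the barrier at B3LYP/def2-SVP is 26.9 kcal/mol, for the methyl member it is 26.8 kcal/mol; with 0.1 kcal/mol between the two, the barriers are too close to call.

At B3LYP-D3(BJ)/def2-SVP one finds a barrier of 15.5 kcal/mol for the acetyl(methyl)amino member and of 16.8 kcal/mol for the methyl member; the acetyl(methyl)amino member's is the lower by 1.3 kcal/mol.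

The barriers move by -11.4 kcal/mol for the acetyl(methyl)amino member and by -10.0 kcal/mol for the methyl member between B3LYP/def2-SVP and B3LYP-D3(BJ)/def2-SVP; the gap, the methyl member's barrier less the acetyl(methyl)amino member's, goes from -0.1 kcal/mol to +1.3 kcal/mol: a move of 1.4 kcal/mol.

Across 319 counted pairs of 277 reactions in this class, the median size of a barrier's move is 10.9 kcal/mol, that of a gap's move 0.9 kcal/mol; 2.1 kcal/mol or less is the move of eight gaps in ten; the order that is called at B3LYP/def2-SVP, in 210 pairs, stands at B3LYP-D3(BJ)/def2-SVP in 143, is turned round in 3 and is too close to call in 64; the class's count takes in this pair too.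

If a further pair of this class is in question, the gap at B3LYP-D3(BJ)/def2-SVP is estimated as the gap at B3LYP/def2-SVP, plus or minus 2.1 kcal/mol in eight cases of ten; a barrier by itself moves by 10.9 kcal/mol in the median, at least twice as far as a gap (0.9 kcal/mol); these numbers leave aside how near either level comes to the truth.

This pair's own move of the gap, 1.4 kcal/mol, lies within the 2.1 kcal/mol that covers eight cases of ten; and an order that cannot be called at B3LYP/def2-SVP is called at B3LYP-D3(BJ)/def2-SVP: the lower barrier is the acetyl(methyl)amino member's.

How often such an estimate holds was counted on some computed cases of the class; for further cases it may hold less often.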